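Bonds to make and break in `CC/[CH:1]=[CH:5]/[CH:7]=[CH:6]\[CH:4]=[C:2]=O>>CC[C@H:1]1[CH:5]=[CH:7][CH:6]=[CH:4][C:2]1=O`: C2-C1 forms, and no bond breaks outright. The remaining changes sit along the chain: C2-C4 drops to a single bond, C6-C7 drops to a single bond, C5-C1 drops to a single bond, C7-C5 rises to a double bond and C4-C6 rises to a double bond.

Now the reactant as drawn. C1 carries the ethyl group and one hydrogen. C2 carries no hydrogen: it is double-bonded to C4 on one side and to the oxygen on the other. The carbon-oxygen double bond stays as drawn on both sides. C5-C1 is drawn trans, with the ethyl group and C7 on opposite sides. C6-C7 is drawn cis, with C5 and C4 on the same side.

The product has a six-membered ring. Its ring atoms, in order, are C1, C5, C7, C6, C4 and C2. C1 is now a stereocentre, bearing hydrogen, the ethyl group, C5 and C2.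

The step drawn here, read from left to right, is a six-electron ring closure of a dienylketene to a cyclohexa-2,4-dienone.

Conventions for the energies: unless something else is named, an energy here is an electronic energy at B3LYP-D3(BJ)/def2-SVP in the gas phase, and a barrier is counted from the minimum at the reactant end of the path. Conventions for the bonds: the bond orders are of Wiberg's kind, in the IAO basis and the charges are IAO charges.

The bond to watch along the path is C2-C1, so look at C2 and C1: 3% into the stretch of the path in which the bonds change, the electronic energy at B3LYP-D3(BJ)/def2-SVP in the gas phase stands at 2.6 kcal/mol above the minimum at the reactant end of the path; C2-C1 is 2.55 Å long (bond order 0.08).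

Where does the transition state lie? The transition state lies at 39% of the stretch of the path in which the bonds change. Judged by how far the bond changes have come, the transition state is early.

How high is the barrier? The climb comes out as a 5.8 kcal/mol barrier in electronic energy above the minimum at the reactant end of the path at B3LYP-D3(BJ)/def2-SVP in the gas phase. Beside that stands a 9.4 kcal/mol barrier in electronic energy above the minimum at the reactant end of the path at ωB97M-V/def2-TZVP//B3LYP-D3(BJ)/def2-SVP in the gas phase.

How many stages does the path have? The path has a single stage.

Where along the stretch does C2-C1 stand at the midpoint of its change? C2-C1 reaches half of its change at 55% of the stretch of the path in which the bonds change.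

Now C2 and C1 once more: 75% into the stretch of the path in which the bonds change, the electronic energy at B3LYP-D3(BJ)/def2-SVP in the gas phase stands at 6.4 kcal/mol below the minimum at the reactant end of the path; C2-C1 is 1.85 Å long (bond order 0.74).

At 75% of that stretch the path is not yet at its end: the energy there lies 20.4 kcal/mol above the minimum at the product end of the path. The calculation gives a reaction energy of -26.8 kcal/mol in electronic energy between the minima at the two ends of the path at B3LYP-D3(BJ)/def2-SVP in the gas phase.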